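`CC(C)O[C@@H:1]1[C:9](C)=[CH:7][S:8]1>>CC(C)O/[CH:1]=[C:9](\C)[CH:7]=[S:8]`

`C[C:9]1=[CH:7][S:8][C@H:1]1C1OCCO1>>C/[C:9]([CH:7]=[S:8])=[CH:1]\C1OCCO1`

Read from left to right, both reactions drawn here are of one class: each is a four-electron ring opening of a 2H-thiete.

What stays the same in both: a four-membered ring of three carbons and one sulfur, with one carbon-carbon double bond in it and a methyl group on one end of that double bond. The labels run alike in both drawings: C9 carries the methyl group and is double-bonded to C7, C7 carries a hydrogen and is joined to S8, S8 is joined to C1, and C1 is joined to C9. The change as drawn is alike too. S8-C1 breaks and the ring opens. C7-C9 drops to a single bond. C9-C1 rises to a double bond. S8-C7 rises to a double bond.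

The one group that differs sits directly on C1, the carbon whose bond to S8 breaks. In the isopropoxy member, C1 carries an isopropoxy group through its oxygen. In the 1,3-dioxolan-2-yl member, C1 carries a 1,3-dioxolan-2-yl group. That group is a five-membered ring of three carbons and two oxygens, attached through the carbon between the two oxygens. Each product is an open chain: S8 double-bonded to C7, C7 joined to C9, and C9 double-bonded to C1, which still holds its member's group.

A gap is called only where it is larger than 1.0 kcal/mol; the barriers are given in electronic energy, all of them at B3LYP-D3(BJ)/def2-SVP; for either member a barrier is the height above the reactant at its lowest located minimum; no structure is optimised anew in the solvent model: the geometries are the gas-phase ones.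

For the isopropoxy member the barrier in the gas phase is 8.8 kcal/mol, for the 1,3-dioxolan-2-yl member it is 24.5 kcal/mol; the gap is 15.7 kcal/mol, and the lower barrier is the isopropoxy member's.

In a conductor-like polarizable continuum model of acetonitrile, the isopropoxy member has a barrier of 6.4 kcal/mol and the 1,3-dioxolan-2-yl member one of 24.4 kcal/mol; the gap is 18.0 kcal/mol, and the lower barrier is the isopropoxy member's.

Set against the gas phase, the conductor-like model of acetonitrile moves the isopropoxy member's barrier by -2.4 kcal/mol and the 1,3-dioxolan-2-yl member's by -0.1 kcal/mol; the gap between the two, counted as the 1,3-dioxolan-2-yl member's barrier less the isopropoxy member's, changes from +15.7 kcal/mol to +18.0 kcal/mol, by 2.3 kcal/mol.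

Among 114 counted pairs that 91 reactions of the class form, the median size of a barrier's move is 1.2 kcal/mol, that of a gap's move 0.4 kcal/mol; 0.9 kcal/mol or less is the move of eight gaps in ten; where the gap is called in the gas phase, in 72 pairs, the order holds in the conductor-like model of acetonitrile in 67, turns in none and is too close to call in 5; this pair is among those counted.

For a further pair of this class, take the gap in the gas phase as the estimate of the gap in the conductor-like model of acetonitrile, usually to within 0.9 kcal/mol; a barrier by itself moves by 1.2 kcal/mol in the median, at least twice as far as a gap (0.4 kcal/mol); these numbers leave aside how near the continuum model comes to the truth.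

The gap of this pair moves by 2.3 kcal/mol, which lies beyond the 0.9 kcal/mol that covers eight cases of ten; the pair's order holds: the isopropoxy member has the lower barrier in the gas phase and in the conductor-like model of acetonitrile.

How often such an estimate holds was counted on some computed cases of the class; for further cases it may hold less often.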